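Here is the problem as it is set. Take the reaction `Cc1cc[n:7]([CH3:6])[n:2]1>>Cc1cc[n:7][n:2]1[CH3:6]`, in which a methyl group changes its place on a five-membered ring. How high is the barrier above the reactant, and how long are C6-N2 and C6-N7 at the transition state? The answer is wanted in this convention.

The data set of Grambow, Pattanaik and Green gives the saddle point and the energies at B97-D3/def2-mSVP: electronic energies in the gas phase, each side as the set optimised it. Ours, at B3LYP-D3(BJ)/def2-SVP on the set's geometries, are the bond orders (Wiberg, IAO basis), the IAO charges and any energy named at that level. The set checked that the motion of the imaginary mode fits the bonds that change, and it reports no path followed down from the saddle point.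

Now the solution. Look at the structures with me. In the reactant `Cc1cc[n:7]([CH3:6])[n:2]1` the methyl carbon C6 is bonded to N7, and N2 is the ring neighbour of N7. In the product `Cc1cc[n:7][n:2]1[CH3:6]` the methyl carbon is bonded to N2. Which bonds change? C6-N2 forms and C6-N7 breaks. What kind of transition state follows from that? C6, N2 and N7 make a ring of three atoms.

What would you expect without a computer? The forecaster reasoned that the methyl carbon would have to bridge both nitrogens at once with a single orbital lobe. It reasoned that a saturated carbon could not spread this load, and that the ring's own electrons would be disturbed, so the barrier should be very large. The forecaster pictured the carbon roughly evenly placed above the two nitrogens, and it thought that both partial bonds should be stretched, the forming one marginally the longer.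

How high is the climb? The calculation gives a 64.0 kcal/mol barrier above the reactant. On the barrier: the blind forecast of 63.0 kcal/mol for the barrier lies 1.0 kcal/mol under the calculated value and counts as a hit. For the two sides the calculation gives a -0.4 kcal/mol reaction energy. For the way back it gives a reverse barrier above the product that comes to 64.4 kcal/mol.

Where does the methyl carbon sit at the saddle point? For reference, the calculation gives C6-N7 at 1.45 Å in the reactant and C6-N2 at 1.45 Å in the product. On the forming bond: the blind forecast of 1.98 Å for C6-N2 at the transition state is 0.05 Å longer than the calculated value and counts as a hit. On the breaking bond: the forecast of 1.93 Å for C6-N7 is exactly the calculated value and counts as a hit. How strong are these two contacts? The calculation gives a C6-N2 bond order of 0.42 and a C6-N7 bond order of 0.44.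

In short: a barrier of 64.0 kcal/mol above the reactant at B97-D3/def2-mSVP; C6-N2 at 1.93 Å and C6-N7 at 1.93 Å at the transition state.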